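`[H]/[N:8]=[N+:3](\N[O-:6])[CH3:2]`

Note to self, start from the drawing: the methyl carbon C2 sits on N3, and N3 also carries N8 and an unlabelled nitrogen that bears O6. The step as drawn: `[H]/[N:8]=[N+:3](\N[O-:6])[CH3:2]>>[H]/[N:8]=[N:3]\N[O:6][CH3:2]`. In this step, as in every member of its class, a carbon-oxygen bond forms and a carbon-nitrogen bond breaks; the members are steps that start from one molecule, all from a public data set and recomputed here. For the class it counts which bonds change and which of them share an atom, nothing else in the molecule; no member has more than 10 non-hydrogen atoms.

The reactant is one small open-chain molecule with five non-hydrogen atoms: one carbon, three nitrogens, one oxygen. N3 holds the formal plus charge and has three neighbours: C2, N8 through a double bond, and the middle nitrogen through a single bond. O6 holds the formal minus charge and is a terminal atom, bonded only to that middle nitrogen. The middle nitrogen has one hydrogen and is the one atom standing between N3 and O6, which puts the two reacting heteroatoms two bonds apart. N8, at the other end of the chain, has one hydrogen as well. C2 has three hydrogens, and its one bond to a heavy atom in the reactant goes to N3. In the step, C2-N3 breaks and C2-O6 forms. The product is neutral throughout: O6 now bears C2 as a methoxy group on the middle nitrogen, and N3 has two neighbours, N8 and the middle nitrogen, with its formal charge gone.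

One level throughout, B3LYP-D3(BJ)/def2-SVP, geometries and harmonic frequencies included; 298.15 K, an ideal gas at 1 atm; in this class one molecule passes through the saddle point; each barrier is taken from the minimum at the reactant end of the path. From electronic to Gibbs free energy a barrier adds three changes: zero-point energy, thermal enthalpy, and entropy times minus the temperature. This step's barrier goes from 54.4 kcal/mol in electronic energy to 51.0 kcal/mol in free energy: by -3.4 kcal/mol. By itself the entropy term is -0.6 kcal/mol: on one molecule's way to the saddle point, translation and nearly all rotation stay as they were. 137 steps counted for the class: a median correction of -2.3 kcal/mol, four in five between -3.4 kcal/mol and -0.6 kcal/mol; this step's correction lies at the lower end of that range. A margin of 1.7 kcal/mol around the electronic barrier less 2.3 kcal/mol took in at least four in five of these steps: keep it for a further step. On this step the rule predicts 52.1 kcal/mol, the calculation finds 51.0 kcal/mol, 1.1 kcal/mol away, inside the margin.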